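Let us begin with what we can read off the board. The diene is `F[C:3]([CH:7]=[CH2:1])=[CH2:8]`. C3 bears the fluorine and is bonded directly to the methylene end C8, while C7 stands between C3 and the other methylene end, C1. The aldehyde is `Brc1ccc(C[CH:9]=[O:5])cc1`. C9 is the carbonyl carbon, O5 is its oxygen, and C9 also bears a hydrogen and a benzyl group with a bromine on its ring.

Now we ask how these two molecules can join. We have two diene ends and two carbonyl atoms, and they can pair up in two ways. On the meta paths, drawn here as `F[C:3]([CH:7]=[CH2:1])=[CH2:8].Brc1ccc(C[CH:9]=[O:5])cc1>>F[C:3]1=[CH:7][CH2:1][O:5][C@H:9](Cc2ccc(Br)cc2)[CH2:8]1`, C8-C9 forms and C1-O5 forms. On the para paths, drawn here as `F[C:3]([CH:7]=[CH2:1])=[CH2:8].Brc1ccc(C[CH:9]=[O:5])cc1>>F[C:3]1=[CH:7][CH2:1][C@H:9](Cc2ccc(Br)cc2)[O:5][CH2:8]1`, C1-C9 forms and C8-O5 forms. On the meta drawing, C3-C7 rises to a double bond, C8-C3 drops to a single bond, C7-C1 drops to a single bond and C9-O5 drops to a single bond. Each product ring has six atoms, with O5 among them. Within each pair the same bonds form, and the paths go by the names endo and exo. We write the products of the endo meta and exo meta paths as `FC1=CCO[C@H](Cc2ccc(Br)cc2)C1` and `FC1=CCO[C@@H](Cc2ccc(Br)cc2)C1`. Those of the exo para and endo para paths are `FC1=CC[C@H](Cc2ccc(Br)cc2)OC1` and `FC1=CC[C@@H](Cc2ccc(Br)cc2)OC1`. Within each pair, meta or para, the products as drawn are mirror images, but the hand we draw is arbitrary, since each path gives both enantiomers.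

What would someone predict from these drawings alone? The forecaster reasoned that fluorine on C3 would push electron density onto C8. It expected C8 to behave as the nucleophilic end of the diene and C9 to be the strongly electrophilic end of the carbonyl. The forecaster thought that C8 bonding to C9 with O5 closing onto C1 would be the best match. The forecaster reasoned that the para paths would force O5 onto C8 and C9 onto the less activated C1, and it expected that both para paths would lie higher. The forecaster argued that repulsion from the benzyl group would penalise the endo arrangement, and it expected that each exo path would lie below its endo partner.

Now the barriers. Unless the sentence names something else, read every energy as electronic energy at ωB97M-V/def2-TZVP on geometries from B3LYP-D3(BJ)/def2-SVP in the gas phase and every barrier as measured from the separated molecules. The blind forecast that the barriers would rise in the order the exo meta path, the endo meta path, the exo para path and the endo para path holds as far as the calculation tells them apart: in rising order of the barrier in electronic energy above the separated molecules at ωB97M-V/def2-TZVP//B3LYP-D3(BJ)/def2-SVP in the gas phase: the endo meta path, 22.6 kcal/mol, and the exo meta path, 22.8 kcal/mol, about the same; the endo para path, 27.3 kcal/mol, and the exo para path, 27.8 kcal/mol, about the same.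

Let us put the two meta paths side by side. The barrier in electronic energy above the separated molecules at ωB97M-V/def2-TZVP//B3LYP-D3(BJ)/def2-SVP in the gas phase of the endo meta path and that of the exo meta path lie 0.2 kcal/mol apart, which counts as about the same. The endo meta path and the exo meta path lie too close to name a winner. Turning to the exo para path, the barrier in electronic energy above the separated molecules at ωB97M-V/def2-TZVP//B3LYP-D3(BJ)/def2-SVP in the gas phase of the exo para path lies 5.2 kcal/mol above that of the endo meta path. For the endo para path, the barrier in electronic energy above the separated molecules at ωB97M-V/def2-TZVP//B3LYP-D3(BJ)/def2-SVP in the gas phase of the endo para path lies 4.7 kcal/mol above that of the endo meta path.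

What do the four saddle points look like? We need a convention on the board before we go on: charges are IAO charges and bond orders are Wiberg bond orders in the IAO basis, at B3LYP-D3(BJ)/def2-SVP. The optimised endo meta structure has lengths of 1.99 Å for C8-C9 and 2.09 Å for C1-O5 at the transition state of the endo meta path, and C8-C9 is further along than C1-O5 at the transition state of the endo meta path. For the exo meta path we find lengths of 2.03 Å for C8-C9 and 2.07 Å for C1-O5 at the transition state of the exo meta path, and at the transition state of the exo meta path, C1-O5 is less advanced than C8-C9. The exo para structure has lengths of 2.03 Å for C1-C9 and 2.05 Å for C8-O5 at the transition state of the exo para path. The endo para structure has lengths of 2.01 Å for C1-C9 and 2.06 Å for C8-O5 at the transition state of the endo para path. The transition state is central in all four paths.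

Next we write the charges on the reacting atoms beside these structures. The endo meta saddle point carries -0.33 e on C8 at the transition state of the endo meta path and -0.13 e on C1. At the two carbonyl atoms it has 0.18 e on C9 and -0.47 e on O5. The endo para saddle point carries -0.28 e on C1 at the transition state of the endo para path and -0.17 e on C8. At the two carbonyl atoms it has 0.16 e on C9 and -0.45 e on O5.

The same saddle points carry a second set of barriers, and we add them to the board one at a time. The calculation gives a barrier on the endo meta path of 16.0 kcal/mol in electronic energy above the separated molecules at B3LYP-D3(BJ)/def2-SVP in the gas phase. Beside it we write a barrier on the exo meta path of 17.2 kcal/mol in electronic energy above the separated molecules at B3LYP-D3(BJ)/def2-SVP in the gas phase. Under these goes a barrier on the exo para path of 21.6 kcal/mol in electronic energy above the separated molecules at B3LYP-D3(BJ)/def2-SVP in the gas phase. The fourth entry is a barrier on the endo para path of 19.7 kcal/mol in electronic energy above the separated molecules at B3LYP-D3(BJ)/def2-SVP in the gas phase.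

Now the products of the four paths. In rising order of the reaction energy in electronic energy between the separate, relaxed molecules of the two sides at ωB97M-V/def2-TZVP//B3LYP-D3(BJ)/def2-SVP in the gas phase: the endo meta path, -29.1 kcal/mol, and the exo meta path, -28.9 kcal/mol, about the same; the exo para path, -27.7 kcal/mol, and the endo para path, -27.4 kcal/mol, about the same. The small gap between the mirror-image products of each pair can only come from the conformers computed. Does the reaction energy go along with the barrier here? Among the four paths, in every pair that differs in both, the lower barrier in electronic energy above the separated molecules at ωB97M-V/def2-TZVP//B3LYP-D3(BJ)/def2-SVP in the gas phase goes with the lower reaction energy between the separate, relaxed molecules of the two sides.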